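Note to self, the step to work through: `C[Si](C)(C)[N:6]=[N+:3]=[N-:1].COC(=O)C[C:9]#[CH:5]>>COC(=O)C[c:9]1[n:6]([Si](C)(C)C)[n:3][n:1][cH:5]1`.

The forecaster judged both molecules to be essentially unactivated. As drawn, from left to right, this step is a 1,3-dipolar cycloaddition of an azide to an alkyne. Partner A is `C[Si](C)(C)[N:6]=[N+:3]=[N-:1]`, which bears N1, N3 and N6, and partner B is `[CH:5]#[C:9]CC(=O)OC`, which bears C5 and C9.

Reading the drawing atom by atom helps here. In partner A the chain runs N6, N3, N1, with the silyl group on N6, the formal plus charge on N3 and the formal minus charge on N1. In partner B the triple bond joins C9 and C5. C5 bears a hydrogen, while C9 bears a methylene group that leads on to the methyl ester. The new bonds are N6-C9 and N1-C5, and they close a ring of five atoms, with the silyl group still on N6 in the drawn product.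

Back to the forecast for the barrier. The forecaster reasoned that one saturated carbon would insulate the ester group from the triple bond. The forecaster assumed that the silyl group on N6 would be a mild donor. The forecaster reasoned that joining the silylated N6 to the substituted C9 would cost some energy. The forecaster inferred its figure for the barrier from these points.

The forecast for the geometry comes next. The forecaster pictured two long forming bonds at the transition state. The forecaster mistook N1 for the more nucleophilic end, which in an azide is the substituted nitrogen, here N6, and reasoned that C5 would be the more accessible carbon. The forecaster concluded that N1-C5 should be the shorter of the two forming bonds. The forecaster thought that silicon and the substituent on C9 would push the partners apart at N6-C9.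

For the position of the transition state, the forecaster expected a strongly exothermic step because a triazole ring would form. The forecaster reasoned that the transition state should lie early along the path.

Now the calculation, beginning with the geometry of the saddle point. The optimised structure has N6-C9 at 2.21 Å at the transition state. The forecast of 2.32 Å for N6-C9 is 0.11 Å longer than the calculated value and counts as a hit. At the other end of the azide sits N1-C5 at 2.07 Å. The forecast of 2.20 Å for N1-C5 is 0.13 Å longer than the calculated value and counts as a hit. Side by side, N1-C5 at the transition state, 2.07 Å, is shorter than N6-C9, 2.21 Å. For reference, the closed ring has N6-C9 at 1.37 Å at the product end of the path and N1-C5 at 1.36 Å.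

A convention to keep in mind for the next numbers: by bond order is meant the Wiberg bond order in the IAO basis, by charge the IAO charge, at B3LYP-D3(BJ)/def2-SVP. The saddle point carries an N6-C9 bond order of 0.29 at the transition state and an N1-C5 bond order of 0.36. Within the frames of the two partners, the calculation has an N6-N3 bond order of 1.50, an N3-N1 bond order of 2.07 and a C9-C5 bond order of 2.50.

How far along is each forming bond? N6-C9 stands at 23% of its change in bond order, and N1-C5 stands at 27% of its change in bond order. On average the two forming bonds stand at 25% of their change in bond order. The blind forecast that the transition state would be early holds: the transition state is early. At the transition state, N1-C5 and N6-C9 are about equally far along, with a synchronicity of 0.93 at the transition state. Along the path the bonds change in one stage.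

Next, the electrons shared between the two molecules at the saddle point. The calculation assigns a net charge of -0.01 e on partner A at the transition state and a net charge of 0.01 e on partner B at the transition state. The orbitals of the separate molecules go alongside this: partner A has the HOMO of partner A at -7.1 eV at B3LYP-D3(BJ)/def2-SVP, and partner B has the HOMO of partner B at -7.3 eV at B3LYP-D3(BJ)/def2-SVP. Across the pair, the gap from the HOMO of partner A to the LUMO of partner B at B3LYP-D3(BJ)/def2-SVP, 7.1 eV, and the gap from the HOMO of partner B to the LUMO of partner A at B3LYP-D3(BJ)/def2-SVP, 7.3 eV, are about the same.

Now the energies, and the convention for them: unless the sentence names something else, read every energy as enthalpy at ωB97M-V/def2-TZVP on geometries from B3LYP-D3(BJ)/def2-SVP in the gas phase and every barrier as measured from the complex of the two partners. Over the whole step the calculation gives a reaction energy of -59.2 kcal/mol at ωB97M-V/def2-TZVP//B3LYP-D3(BJ)/def2-SVP in the gas phase, in enthalpy, between the minima at the two ends of the path.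

The cost of reaching the saddle point splits by molecule. Partner A needs 22.0 kcal/mol of electronic energy to distort partner A into its transition-state shape at B3LYP-D3(BJ)/def2-SVP in the gas phase. Partner B needs 10.6 kcal/mol of electronic energy to distort partner B into its transition-state shape at B3LYP-D3(BJ)/def2-SVP in the gas phase. Against these two costs stands an electronic interaction energy of -20.0 kcal/mol between the two distorted partners at the transition state at B3LYP-D3(BJ)/def2-SVP in the gas phase. The 22.0 kcal/mol of electronic energy to distort partner A, the 10.6 kcal/mol of electronic energy to distort partner B and the electronic interaction energy of -20.0 kcal/mol between them add up to the barrier of 12.6 kcal/mol in electronic energy above the separated molecules at B3LYP-D3(BJ)/def2-SVP in the gas phase.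

The climb from the complex remains for these notes, and it comes out as a barrier of 26.6 kcal/mol at ωB97M-V/def2-TZVP//B3LYP-D3(BJ)/def2-SVP in the gas phase, in enthalpy, above the complex of the two partners. The blind forecast of 26.0 kcal/mol for the barrier in enthalpy above the complex of the two partners at ωB97M-V/def2-TZVP//B3LYP-D3(BJ)/def2-SVP in the gas phase lies 0.6 kcal/mol under the calculated value and counts as a hit.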